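`CCC[CH2:4][OH:5].Fc1cc(F)cc([N:2]=[CH2:8])c1`

One group changes, and it is the aryl group on N2. The 3,5-difluorophenyl member runs as `CCC[CH2:4][OH:5].Fc1cc(F)cc([N:2]=[CH2:8])c1>>CCC[CH:4]=[O:5].Fc1cc(F)cc([NH:2][CH3:8])c1`. In the 4-chlorophenyl member, the partner `C=Nc1cc(F)cc(F)c1` gives way to `C=Nc1ccc(Cl)cc1`, and `CCCCO` stays as it was. I write out that second reaction too: `CCC[CH2:4][OH:5].Clc1ccc([N:2]=[CH2:8])cc1>>CCC[CH:4]=[O:5].Clc1ccc([NH:2][CH3:8])cc1`.

Where does the change sit? I read the drawing. H5 passes from O5 to N2, and H4 passes from C4 to C8. Two bonds form, H5-N2 and H4-C8. Two bonds break, O5-H5 and H4-C4. C4-O5 rises to a double bond, and C8-N2 drops to a single bond. The aryl group hangs directly on N2, an atom that gains a bond. Its halogens stand on ring carbons, and no ring carbon gains or loses a bond.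

Two questions now. What does the swap do to the barrier? What happens at each transition state?

I fix my terms before any energy: unless something else is named, barriers are counted from the separated molecules and given in electronic energy, in the gas phase, at ωB97M-V/def2-TZVP//B3LYP-D3(BJ)/def2-SVP. The barrier question has a direct answer: from the 3,5-difluorophenyl member to the 4-chlorophenyl member the barrier in electronic energy above the separated molecules at ωB97M-V/def2-TZVP//B3LYP-D3(BJ)/def2-SVP in the gas phase goes up by 1.9 kcal/mol, from 25.2 kcal/mol to 27.1 kcal/mol.

Now I look inside each transition state, and I need one more convention: bond orders are Wiberg bond orders in the IAO basis and charges are IAO charges, at B3LYP-D3(BJ)/def2-SVP. The group stands on N2. I start with H5-N2 and its partner O5-H5. How do these two compare? O5-H5 and H5-N2 are about equally far along at the transition state of the 3,5-difluorophenyl member. I turn to the other member. At the transition state of the 4-chlorophenyl member, O5-H5 and H5-N2 are about equally far along.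

Next comes H4, one atom along from N2. Do H4-C4 and H4-C8 keep pace? H4-C4 and H4-C8 are about equally far along at the transition state of the 3,5-difluorophenyl member. I check the other member again. At the transition state of the 4-chlorophenyl member, H4-C4 and H4-C8 are about equally far along.

Now I set the two moving hydrogens against each other in the 4-chlorophenyl member. H5-N2 is further along than H4-C8 at the transition state of the 4-chlorophenyl member, and H5-N2 is further along than H4-C4 at the transition state of the 4-chlorophenyl member. I do the same from the oxygen side. At the transition state of the 4-chlorophenyl member, O5-H5 is further along than H4-C8, and at the transition state of the 4-chlorophenyl member, O5-H5 is further along than H4-C4.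

How evenly do the four bonds change? The calculation has a synchronicity of 0.90 at the transition state of the 3,5-difluorophenyl member and a synchronicity of 0.85 at the transition state of the 4-chlorophenyl member.

Where does each transition state stand on its path? The transition state is central in both members. I also compare overall progress and the charges on the six reacting atoms. The two members are about the same in the mean share of their change in bond order that the four forming and breaking bonds have made, the charge on H4, the charge on C4, the charge on O5, the charge on H5, the charge on C8 and the charge on N2, all at the transition state.

Where does the step end? The reaction energy in electronic energy between the separate, relaxed molecules of the two sides at ωB97M-V/def2-TZVP//B3LYP-D3(BJ)/def2-SVP in the gas phase for the 4-chlorophenyl member, -12.4 kcal/mol, is higher than that for the 3,5-difluorophenyl member, -14.0 kcal/mol.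

Finally I set the two members side by side once more. The barrier in electronic energy above the separated molecules at B3LYP-D3(BJ)/def2-SVP in the gas phase for the 3,5-difluorophenyl member, 14.2 kcal/mol, is lower than that for the 4-chlorophenyl member, 15.5 kcal/mol.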